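Bonds to account for in `CC(=O)c1ccc([Se@@:8](=[O:2])[C@@H:9](C)[CH3:3])cc1>>CC(=O)c1ccc([Se:8][OH:2])cc1.C[CH:9]=[CH2:3]`: H3-O2 has to be made, and H3-C3 and C9-Se8 have to be broken. As drawn, from left to right, this step is a selenoxide syn elimination.

The one reactant, `CC(=O)c1ccc([Se@@:8](=[O:2])[C@@H:9](C)[CH3:3])cc1`, is a neutral molecule. Its selenium atom, Se8, carries three things as drawn: O2 on a double bond, a benzene ring, and C9 of an isopropyl group. Se8 is drawn with a defined configuration. The ring bears an acetyl group para to Se8. C9 holds one hydrogen, a methyl group and the other methyl carbon, C3. C3 has three hydrogens, and H3 is the one among them that moves. H3 changes partner from C3 to O2, and both of these atoms lie within the one molecule. C9-Se8 breaks, and two molecules result. C3-C9 rises to a double bond. New in `CC(=O)c1ccc([Se:8][OH:2])cc1`: O2 bears the former H3 and is singly bonded to Se8, which now holds just the ring and O2. New in `[CH2:3]=[CH:9]C`, which is propene: C9 and C3 are joined by the double bond, and C9 has lost its selenium neighbour while C3 has one hydrogen fewer.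

In this class one molecule passes through the saddle point; its barriers here are measured from the reactant at its lowest located minimum, at B3LYP-D3(BJ)/def2-SVP, on that level's own geometries and harmonic frequencies, the gas ideal at 1 atm, 298.15 K. To the electronic barrier are added the changes in zero-point energy and thermal enthalpy and the entropy term, which is minus the temperature times the change in entropy. This step's barrier goes from 17.1 kcal/mol in electronic energy to 14.0 kcal/mol in free energy: by -3.1 kcal/mol. Counted over 74 of the class's steps, the correction has a median of -3.5 kcal/mol; the middle four fifths reach from -4.2 kcal/mol to -3.1 kcal/mol; the step told here lies at the upper end of that range. For a further step of the class: its electronic barrier less 3.5 kcal/mol, margin 0.7 kcal/mol: enough in at least four of five counted steps. On this step the rule predicts 13.6 kcal/mol, the calculation finds 14.0 kcal/mol, 0.4 kcal/mol away, inside the margin. With the geometries unchanged, a better level, ωB97M-V/def2-TZVP, gives this step an electronic barrier of 25.5 kcal/mol.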